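A: How high is the barrier in this palladium step?

B: Take the drawing first: `[Pd:6](<-[P:3](C)(C)c1ccccc1)([CH2:5][CH2:1]c1c([nH]c(c(-c2ccccc2)c1=O)C)C)[Cl:4]>>[PdH:6]<-1([Cl:4])(<-[CH:1](c2c([nH]c(C)c(c2=O)-c2ccccc2)C)=[CH2:5]1)<-[P:3](C)(c1ccccc1)C`. As drawn, the step is a beta-hydride elimination at palladium.

A: Where do the figures come from?

B: OrbMol v2 (a neural network potential) supplied the energies and geometries.

A: What sits on the metal?

B: At the start Pd6 carries dimethylphenylphosphine and chloride. C5 is bonded to Pd6 and to C1, and C1 carries a six-membered pyridone ring with two methyl groups and a phenyl group. An arrow in the drawing shows a ligand atom that lends electrons to the metal, and arrows from neighbouring carbons stand together for one side-on hold.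

A: Which bonds change?

B: In the drawing Pd6-H1 forms while C1-H1 breaks; C1 joins Pd6 as part of the bound alkene. Though it is not drawn, at the start H1 and C1 are already held by Pd6, an agostic contact. At the start C5 stands across Pd6 from P3, at the end the former H1 from Cl4, and no rearranged form was examined.

A: How did the forecaster reason?

B: The forecaster saw a note on the starting form, the drawing and the kind of step, and no number, and it reasoned that the costly rotation bringing the carbon-hydrogen bond to the metal was already paid. What remained, it thought, was a short slide of H1 from C1 onto Pd6, which promised a small barrier. It judged the site opposite chloride a good home for hydride, with no strong donor pulling against H1 across the metal. It reckoned that the pyridone ring would ease the saddle a little by carrying the partial positive charge growing at C1. That ring's bulk and twist seemed to limit how tightly the alkene could hold, which put the product a little uphill. With a late-leaning saddle, it pictured the new bond to hydrogen as almost complete and C1-H1 clearly stretched.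

A: And the calculation?

B: OrbMol v2 imitates ωB97M-V/def2-TZVPD, and a small network taught at this level on similar steps corrected the electronic energies.

A: Then give me the energies.

B: Gas-phase electronic energy is meant, counted from the starting form. The step climbs to a saddle point 3.6 kcal/mol above the start. One initial conformer underlies the barrier. The second minimum sits 10.8 kcal/mol below the first. Zero-point energy is missing from the electronic energies, and a hydrogen moves in this step.

A: How did the forecast fare on energy?

B: The guess of 5.0 kcal/mol for the barrier came out 1.4 kcal/mol too high. The guess of 3.0 kcal/mol for the end minus the start lay 13.8 kcal/mol too high.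

A: And on the moving hydrogen?

B: C1-H1 goes from 1.18 Å in the first minimum to 1.64 Å in the transition structure. For C1-H1 in the transition structure the forecast was 1.48 Å, 0.16 Å too short. Pd6-H1 is 1.56 Å at the saddle and 1.52 Å in the second minimum. For Pd6-H1 at the saddle the forecast was 1.62 Å, 0.06 Å too long.

A: What does the rest of the frame do?

B: Pd6-C1 is 2.31 Å in the first minimum and 2.24 Å at the saddle point. Pd6-C5 stands at 2.12 Å in the transition state, against 2.00 Å in the first minimum and 2.33 Å in the second minimum. C5-C1 is 1.49 Å in the first minimum, 1.41 Å in the transition structure and 1.36 Å in the second minimum. Pd6-P3 moves from 2.36 Å in the first minimum to 2.29 Å at the transition state and to 2.23 Å in the second minimum. Pd6-Cl4 comes to 2.38 Å at the saddle point, against 2.32 Å in the first minimum and 2.43 Å in the second minimum. The angle C5-Pd6-Cl4 is 94° in the first minimum, 94° in the transition state and 105° in the second minimum.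

A: What about the rest of the cycle?

B: The other steps of the cycle were not calculated.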